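The bonds to make and break, by atom label, come off this drawing: `COC(=O)[C:5]#[N+:2][N-:4]C.CCOC[C:3]#[CH:1]>>CCOC[c:3]1[c:5](C(=O)OC)[n:2][n:4](C)[cH:1]1`. One reactant is a nitrile imine, a chain of three atoms running C5, N2, N4. C5 is triple-bonded to N2, N2 carries a formal plus charge and N4 a formal minus charge. C5 bears a methyl ester group, with the carbonyl carbon directly on it, and N4 bears a methyl group. The other reactant is a terminal alkyne that is an ether as well. C1 carries the hydrogen, and C3 bears an ethoxymethyl group, whose methylene sits directly on C3 and links through oxygen to an ethyl group. The two ends of the chain close onto the two alkyne carbons: C5-C3 forms and N4-C1 forms, in one reaction step. No bond breaks outright. C5-N2 and C3-C1, each triple in the reactants, drop to double bonds in a Kekulé drawing of the product. What is new in the product is a five-membered ring holding N2 and N4 as neighbours, with no formal charges left. N2 is the one ring atom with no substituent and no hydrogen.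

A card (the numbers of one class's reactions, counted together) of this reaction's class rests on 31 reactions that we have computed ourselves; each is, as drawn, a 1,3-dipolar cycloaddition of a nitrile imine to an alkyne; they all pair a nitrile imine with a terminal alkyne; the card takes, of each reaction, the path that bonds the substituted carbon of the alkyne to the carbon end of the dipole. The setting: electronic energy, ωB97M-V/def2-TZVP//B3LYP-D3(BJ)/def2-SVP, the gas phase; a barrier is measured from the complex of the two partners. On the card the middle eight tenths of the barriers run from 9.3 kcal/mol to 14.0 kcal/mol, around a median of 12.0 kcal/mol. The card checks itself: one member is left out and estimated by the median of the rest, and so each in turn; the mean miss is 1.7 kcal/mol, and for 65% of the members the estimate comes within two kcal/mol. The estimate for this reaction is 11.9 kcal/mol: the median of the members beside it. For this reaction the calculation gives a barrier of 12.6 kcal/mol. This barrier lies inside the span in which eight of ten of the card's barriers lie. At 0.7 kcal/mol too low, the estimate's miss is smaller than the card's mean error of 1.7 kcal/mol. At the saddle point, for C5-C3 the card's middle eight tenths run from 2.32 Å to 2.47 Å, the card's estimate is 2.38 Å, the calculated length 2.36 Å; for N4-C1 the card's middle eight tenths run from 2.27 Å to 2.48 Å, the card's estimate is 2.39 Å, the calculated length 2.42 Å.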